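Look at the ring of atoms in which the bonds change, and take it from the reaction as drawn: `Cc1ccc([C:3]([O:4][CH2:8][CH:1]=[CH2:6])=[CH2:9])cc1>>Cc1ccc([C:3](=[O:4])[CH2:9][CH2:6][CH:1]=[CH2:8])cc1`. Which atoms make up that ring? Walk along the reactant, an allyl vinyl ether, from the terminal methylene carbon C9. C9 is double-bonded to C3, and C3 carries the aryl group with its methyl substituent and also O4. O4 is joined to the methylene carbon C8, C8 is joined to C1, and C1 is double-bonded to the terminal carbon C6. In the reactant, then, you have an open chain of six atoms with a double bond at each end. At the saddle point the ends C9 and C6 meet, and there the six reacting atoms form a ring, a boat.

What has to happen to get from the left side to the right? Go through the two sides bond by bond. On the right, C9 and C6 are bonded, so C9-C6 forms, a new carbon-carbon single bond. O4 no longer has C8 as a neighbour: O4-C8 breaks. The ether oxygen turns into a ketone oxygen, as C3-O4 rises to a double bond and C9-C3 drops to a single bond. At the other end of the chain, C8-C1 rises to a double bond and C1-C6 drops to a single bond, which leaves C8 as the new terminal methylene. That makes one bond formed, one broken and four changed in order.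

And what do you hold at the end? C3 is now a carbonyl carbon bearing the aryl group and C9, C9 is bonded to C6, C6 to C1, and C1 is double-bonded to C8. Does any hydrogen change its carbon? None does, and the aryl group stays on C3 throughout.

So how high is the pass between these two structures? No structure was relaxed in a solvent: each number there rests on single points at the gas-phase geometries and is set against the gas phase; energies are electronic, at B3LYP-D3(BJ)/def2-SVP, the barrier counted from the minimum at the reactant end of the path; 0.5 kcal/mol or less counts as about the same. The calculation gives a barrier of 27.5 kcal/mol in the gas phase. In the conductor-like model acetonitrile lowers the barrier by 1.2 kcal/mol and toluene lowers it by 0.6 kcal/mol. In SMD acetonitrile lowers the barrier by 1.1 kcal/mol and toluene lowers it by 0.7 kcal/mol. For each solvent the two continuum models, the conductor-like one and SMD, give barriers within 0.5 kcal/mol of each other. Charges are IAO charges. The labelled atoms are C9, C3, O4, C8, C1 and C6 of the drawn chain, where C9-C6 forms, O4-C8 breaks, C3-O4 rises to a double bond, C8-C1 rises to a double bond, C9-C3 drops to a single bond and C1-C6 drops to a single bond. Signs aside, the labelled atoms bear 0.14 e more charge at the transition state than at the reactant end of the path. Of every 100 steps computed alike whose labelled atoms bear over 0.10 e more charge, signs aside, at the transition state, acetonitrile in the conductor-like model lowers the barrier in 64, leaves it about the same in 20 and raises it in 16: this step is one of the 64 with the lower barrier; in SMD acetonitrile lowers this step's barrier.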